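Notes to self on this step, starting from the drawn structures. On one side stands `CC(=O)[CH:5]=[N+:2]=[N-:4]`: C5 carries one hydrogen and a carbonyl group with its methyl, and C5 is bonded to N2, which is bonded to the terminal N4. The partner is `C[C:6](C1CCC1)=[CH2:3]`: C6 carries a methyl group and a cyclobutyl ring, while C3 is a bare methylene end.

Drawn in full, the step is `CC(=O)[CH:5]=[N+:2]=[N-:4].C[C:6](C1CCC1)=[CH2:3]>>CC(=O)[C@H:5]1[N:2]=[N:4][CH2:3][C@@:6]1(C)C1CCC1`.

The step drawn here, read from left to right, is a 1,3-dipolar cycloaddition of a diazo compound to an alkene.

Two bonds form, C5-C6 and N4-C3. C5-N2 drops to a single bond. C6-C3 drops to a single bond. In the product C5 still holds the carbonyl group, C6 holds the methyl group and the cyclobutyl ring, and C3 is bonded to both C6 and N4.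

The saddle point and the minima on both sides were optimised at B3LYP-D3(BJ)/def2-SVP. At that saddle point the reacting atoms form a ring of five atoms, and the carbonyl group on C5 is s-trans to the reacting C5-N2 double bond. Every other level here is a single point on those structures.

Open questions for later me: how high is the barrier at the level of the optimisation? What does each other level give for the barrier and for the reaction energy? How far is each barrier from the starting value?

The level is B3LYP-D3(BJ)/def2-SVP in the gas phase, the energies are given in electronic energy and a barrier is counted from the separated molecules, unless something else is named.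

The starting value is a barrier of 16.6 kcal/mol above the separated molecules, in electronic energy at B3LYP-D3(BJ)/def2-SVP in the gas phase. Across the whole step the calculation gives a -24.7 kcal/mol reaction energy between the separate, relaxed molecules of the two sides, in electronic energy at B3LYP-D3(BJ)/def2-SVP in the gas phase.

Now one functional after another, beginning with the level that keeps this basis set. Its single point yields a barrier of 16.3 kcal/mol above the separated molecules, in electronic energy at PBE0-D3(BJ)/def2-SVP//B3LYP-D3(BJ)/def2-SVP in the gas phase. For the two sides it yields a -32.9 kcal/mol reaction energy between the separate, relaxed molecules of the two sides, in electronic energy at PBE0-D3(BJ)/def2-SVP//B3LYP-D3(BJ)/def2-SVP in the gas phase. Set against B3LYP-D3(BJ)/def2-SVP, PBE0-D3(BJ)/def2-SVP//B3LYP-D3(BJ)/def2-SVP moves the barrier, counted from the separated molecules, by 0.3 kcal/mol: the two values count as about the same; both barriers are in electronic energy in the gas phase.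

Next comes a new functional on a new basis set. Here the saddle point stands at a barrier of 20.3 kcal/mol above the separated molecules, in electronic energy at M06-2X/6-311+G(d,p)//B3LYP-D3(BJ)/def2-SVP in the gas phase. The two sides are then separated by a -29.9 kcal/mol reaction energy between the separate, relaxed molecules of the two sides, in electronic energy at M06-2X/6-311+G(d,p)//B3LYP-D3(BJ)/def2-SVP in the gas phase. Set against B3LYP-D3(BJ)/def2-SVP, M06-2X/6-311+G(d,p)//B3LYP-D3(BJ)/def2-SVP raises the barrier, counted from the separated molecules, by 3.7 kcal/mol; both barriers are in electronic energy in the gas phase.

Keep that basis set and change the functional once again. This entry is a barrier of 20.6 kcal/mol above the separated molecules, in electronic energy at ωB97X-D/6-311+G(d,p)//B3LYP-D3(BJ)/def2-SVP in the gas phase. Its partner entry is a -30.8 kcal/mol reaction energy between the separate, relaxed molecules of the two sides, in electronic energy at ωB97X-D/6-311+G(d,p)//B3LYP-D3(BJ)/def2-SVP in the gas phase. Set against B3LYP-D3(BJ)/def2-SVP, ωB97X-D/6-311+G(d,p)//B3LYP-D3(BJ)/def2-SVP raises the barrier, counted from the separated molecules, by 4.0 kcal/mol; both barriers are in electronic energy in the gas phase.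

Last, keep that functional and change the basis set. The final entry is a barrier of 23.4 kcal/mol above the separated molecules, in electronic energy at ωB97X-D/def2-TZVP//B3LYP-D3(BJ)/def2-SVP in the gas phase. Beside it goes a -27.2 kcal/mol reaction energy between the separate, relaxed molecules of the two sides, in electronic energy at ωB97X-D/def2-TZVP//B3LYP-D3(BJ)/def2-SVP in the gas phase. Set against B3LYP-D3(BJ)/def2-SVP, ωB97X-D/def2-TZVP//B3LYP-D3(BJ)/def2-SVP raises the barrier, counted from the separated molecules, by 6.8 kcal/mol; both barriers are in electronic energy in the gas phase.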